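Study notes on one ring opening. The reactant `C[C:7]1(C)[C:1](c2ccoc2)=[CH:9][CH2:3][S:5]1(=O)=O` is a five-membered ring with one sulfur atom. S5 bears two oxygens and is bonded to C7 and C3. C7 carries two methyl groups, C3 is a plain methylene, and C1, the ring neighbour of C7, carries the furan ring and is double-bonded to C9.

The whole step, as drawn: `C[C:7]1(C)[C:1](c2ccoc2)=[CH:9][CH2:3][S:5]1(=O)=O>>C[C:7](C)=[C:1](c1ccoc1)[CH:9]=[CH2:3].O=[S:5]=O`.

As drawn, from left to right, this step is a cheletropic loss of sulfur dioxide from a 3-sulfolene to a diene.

Read off the drawing, C7-S5 and C3-S5 break. C7-C1 rises to a double bond, C9-C3 rises to a double bond, and C1-C9 drops to a single bond. Open questions: how long are the two bonds to sulfur at the saddle point, how far has each bond come, and where does that point lie between the ring and the products?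

The optimised reactant has C7-S5 at 1.88 Å at the reactant end of the path and C3-S5 at 1.83 Å. The saddle point, with a single imaginary frequency of 288i cm-1, has 2.25 Å for C7-S5 and 2.42 Å for C3-S5 at the transition state.

By bond order is meant the Wiberg bond order in the IAO basis, by charge the IAO charge, at B3LYP-D3(BJ)/def2-SVP. The transition state has C7-S5 with a bond order of 0.36 at the transition state and C3-S5 with a bond order of 0.29. In the carbon chain, the same structure has C7-C1 with a bond order of 1.25, C9-C3 with a bond order of 1.43 and C1-C9 with a bond order of 1.44. On average the two breaking bonds stand at 57% of their change in bond order, and the transition state is central. Along the path the bonds change in one stage, with a synchronicity of 0.91 at the transition state.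

Which way does charge move between sulfur and its two carbons? The calculation has a charge of 1.88 e on S5 at the reactant end of the path, then a charge of 1.48 e on S5 at the transition state. Its carbon neighbours show a charge of -0.12 e on C7 at the reactant end of the path, then a charge of -0.01 e on C7 at the transition state, and a charge of -0.44 e on C3 at the reactant end of the path, then a charge of -0.31 e on C3 at the transition state.

Now, how high is the climb, and where does the step end? The level is ωB97M-V/def2-TZVP//B3LYP-D3(BJ)/def2-SVP in the gas phase, the energies are given in free energy (low modes after Grimme, 1 M) and a barrier is counted from the minimum at the reactant end of the path, unless something else is named. The calculation puts the climb at a barrier of 33.4 kcal/mol at ωB97M-V/def2-TZVP//B3LYP-D3(BJ)/def2-SVP in the gas phase, in free energy (low modes after Grimme, 1 M), above the minimum at the reactant end of the path. For the whole step, the result is a reaction energy of 10.6 kcal/mol at ωB97M-V/def2-TZVP//B3LYP-D3(BJ)/def2-SVP in the gas phase, in free energy (low modes after Grimme, 1 M), between the minima at the two ends of the path.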